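Start with the ring. At the saddle point of `CC(=O)[C:5]#[N+:2][O-:1].C[C:4]#[C:9]C1CCC1>>CC(=O)[c:5]1[n:2][o:1][c:4](C)[c:9]1C1CCC1` the reacting atoms form a ring of five atoms: O1, N2, C5, C9 and C4. The step drawn here, read from left to right, is a 1,3-dipolar cycloaddition of a nitrile oxide to an alkyne.

Now the drawing, atom by atom. In `CC(=O)[C:5]#[N+:2][O-:1]`, C5 carries the acetyl group and is triple-bonded to N2; N2 has the formal plus charge and O1 the formal minus charge. In `C[C:4]#[C:9]C1CCC1`, C4 and C9 are the two alkyne carbons: C4 has the methyl group and C9 the cyclobutyl ring. Two bonds form, C5-C9 and O1-C4. C5-N2 and C9-C4 are drawn as triple bonds on the left and as ring bonds on the right. The product `CC(=O)[c:5]1[n:2][o:1][c:4](C)[c:9]1C1CCC1` is a five-membered ring of O1, N2, C5, C9 and C4, with the acetyl group on C5, the methyl group on C4 and the cyclobutyl ring on C9.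

The saddle point and the minima on both sides were optimised at B3LYP-D3(BJ)/def2-SVP, and every other level here is a single point on those geometries. Open questions: how high is the saddle point above the separated molecules, what is the reaction energy, and how far do these numbers differ from level to level?

Unless something else is named, an energy here is an electronic energy at B3LYP-D3(BJ)/def2-SVP in the gas phase and a barrier is counted from the separated molecules. For the saddle point of this step, the calculation gives a 7.8 kcal/mol barrier at B3LYP-D3(BJ)/def2-SVP in the gas phase, in electronic energy, above the separated molecules. The step as a whole comes with a reaction energy of -84.0 kcal/mol at B3LYP-D3(BJ)/def2-SVP in the gas phase, in electronic energy, between the separate, relaxed molecules of the two sides.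

Keep the functional and change the basis set: B3LYP-D3(BJ)/def2-TZVP. This single point yields a 10.6 kcal/mol barrier at B3LYP-D3(BJ)/def2-TZVP//B3LYP-D3(BJ)/def2-SVP in the gas phase, in electronic energy, above the separated molecules. For the whole step I note a reaction energy of -76.9 kcal/mol at B3LYP-D3(BJ)/def2-TZVP//B3LYP-D3(BJ)/def2-SVP in the gas phase, in electronic energy, between the separate, relaxed molecules of the two sides. Set against B3LYP-D3(BJ)/def2-SVP, B3LYP-D3(BJ)/def2-TZVP//B3LYP-D3(BJ)/def2-SVP raises the barrier, counted from the separated molecules, by 2.8 kcal/mol; both barriers are in electronic energy in the gas phase.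

Next functional, with two basis sets: M06-2X/6-311+G(d,p), then M06-2X/def2-TZVP. The saddle point comes out with a 13.5 kcal/mol barrier at M06-2X/6-311+G(d,p)//B3LYP-D3(BJ)/def2-SVP in the gas phase, in electronic energy, above the separated molecules. The whole step carries a reaction energy of -84.9 kcal/mol at M06-2X/6-311+G(d,p)//B3LYP-D3(BJ)/def2-SVP in the gas phase, in electronic energy, between the separate, relaxed molecules of the two sides. Set against B3LYP-D3(BJ)/def2-SVP, M06-2X/6-311+G(d,p)//B3LYP-D3(BJ)/def2-SVP raises the barrier, counted from the separated molecules, by 5.7 kcal/mol; both barriers are in electronic energy in the gas phase. The second basis set brings a 15.6 kcal/mol barrier at M06-2X/def2-TZVP//B3LYP-D3(BJ)/def2-SVP in the gas phase, in electronic energy, above the separated molecules. Beside it stands a reaction energy of -82.6 kcal/mol at M06-2X/def2-TZVP//B3LYP-D3(BJ)/def2-SVP in the gas phase, in electronic energy, between the separate, relaxed molecules of the two sides. Set against B3LYP-D3(BJ)/def2-SVP, M06-2X/def2-TZVP//B3LYP-D3(BJ)/def2-SVP raises the barrier, counted from the separated molecules, by 7.8 kcal/mol; both barriers are in electronic energy in the gas phase.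

The third functional is ωB97X-D/def2-SVP, on the basis set of the geometries. The single point assigns the saddle point a 12.4 kcal/mol barrier at ωB97X-D/def2-SVP//B3LYP-D3(BJ)/def2-SVP in the gas phase, in electronic energy, above the separated molecules. For the whole step there is a reaction energy of -90.4 kcal/mol at ωB97X-D/def2-SVP//B3LYP-D3(BJ)/def2-SVP in the gas phase, in electronic energy, between the separate, relaxed molecules of the two sides. Set against B3LYP-D3(BJ)/def2-SVP, ωB97X-D/def2-SVP//B3LYP-D3(BJ)/def2-SVP raises the barrier, counted from the separated molecules, by 4.6 kcal/mol; both barriers are in electronic energy in the gas phase.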